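Look at the reaction on the board, `CCC(=O)/[CH:6]=[CH:2]/[CH:1]=[CH:3]/COC[CH:9]=[CH2:5]>>CCC(=O)[C@H:6]1[CH2:5][C@H:9]2COC[C@H:3]2[CH:1]=[CH:2]1`, and ask which bonds have to be made: C3-C9 forms and C6-C5 forms.

As drawn, from left to right, this step is an intramolecular Diels-Alder reaction.

What is the starting molecule? `[CH2:5]=[CH:9]COC/[CH:3]=[CH:1]/[CH:2]=[CH:6]/C(=O)CC` is one open chain, and you can walk along it. Start at the ethyl group, pass the ketone carbonyl, and you reach C6. C6 is double-bonded to C2, C2 is singly bonded to C1, and C1 is double-bonded to C3. There is your diene, four carbons in a row, and both of its double bonds are drawn trans. From C3 the chain runs on through a methylene group, the ether oxygen and a second methylene group to C9. C9 is double-bonded to C5, and C5 is a methylene end. This terminal alkene is the partner of the diene, and it belongs to the same molecule.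

What happens to the other bonds? Nothing is cut outright. C3-C1 drops to a single bond. C2-C6 drops to a single bond. C9-C5 drops to a single bond. C1-C2 rises to a double bond.

What do the reacting atoms carry? C6, at one end of the diene, bears the propanoyl group, with the ketone carbonyl directly attached, and one hydrogen. C3, at the other end, bears one hydrogen and the methylene group of the ether link. C2 and C1, in the middle, bear one hydrogen each. C9 bears one hydrogen and the other methylene group of that link, and C5 bears two hydrogens. You can see that C3 and C9 are already joined through three atoms: methylene, oxygen, methylene. C3-C9 forms, and a ring closes through that link.

Now the product, `CCC(=O)[C@@H:6]1[CH:2]=[CH:1][C@@H:3]2COC[C@@H:9]2[CH2:5]1`. It has a six-membered carbocycle fused to a five-membered ring that holds the ether oxygen. The carbocycle runs through C6, C5, C9, C3, C1 and C2, and its double bond is C1-C2. The new bond C3-C9 is the edge shared by the two rings. The propanoyl group stays on C6, and C6, C9 and C3 are drawn as stereocentres.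

Counted from the minimum at the reactant end of the path, the energies are electronic, at B3LYP-D3(BJ)/def2-SVP in the gas phase; how far a bond has come is measured by the share made of its change in Wiberg bond order from end to end of the path.

17.2 kcal/mol up to the saddle point, -34.8 kcal/mol from end to end of the path.

At the saddle point C3-C9 measures 2.22 Å (bond order 0.35) and C6-C5 measures 2.26 Å (bond order 0.35).

35%: so far, on the mean, the two forming bonds have come at the saddle point; over 166 steps of the class, computed alike, the median is 35%, and the middle eight tenths run from 33% to 38%: this step lies inside that span.

Of these steps the half with a reaction energy of -36.3 kcal/mol or under has its saddle points at a median of 34%, the other half at 37%: in this class the bonds have come less far at the saddle points of the more downhill steps; this step is of the less downhill half.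

Three classes, computed alike and ordered by their median reaction energies, each with that median and, behind it, the median of how far the bonds have come at its saddle points: this step's class, 166 steps: -36.3 kcal/mol, 35%; a hetero-Diels-Alder reaction of a heterodiene with an alkene, 165 steps: -29.0 kcal/mol, 35%; a Nazarov cyclisation, 34 steps: -2.8 kcal/mol, 45%.

Eight of ten or more of the steps of this step's class keep within 3 points of its median; allow for as much on a next step of the class; less far the more downhill that next step is.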